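`C[C@@:8]12[C@H]([N+](=O)[O-])[C@@H](C(F)(F)F)[C@@H:4]([CH:1]=[N:5]1)[N:6]=[N:9]2`

The bonds that have to break are C8-N9 and N6-C4, and the reaction as drawn is `C[C@@:8]12[C@H]([N+](=O)[O-])[C@@H](C(F)(F)F)[C@@H:4]([CH:1]=[N:5]1)[N:6]=[N:9]2>>C[C:8]1=[N:5][CH:1]=[CH:4][C@H](C(F)(F)F)[C@H]1[N+](=O)[O-].[N:6]#[N:9]`.

The step drawn here, read from left to right, is a retro-Diels-Alder loss of dinitrogen from the bicyclic adduct of an azine and an alkene.

Start with the reactant, a neutral cage with two bridgehead atoms, C8 and C4, joined by three bridges of two atoms each. Any two of these bridges make a six-membered ring with the bridgeheads, and the cage has eight ring atoms in all. The first bridge is the nitrogen pair: N9 sits on C8, N6 sits on C4, and N6 and N9 share a double bond. The second bridge is N5 and C1: N5 sits on C8, C1 sits on C4, and C1 and N5 also share a double bond. The third bridge is two saturated carbons that carry the substituents. The carbon next to C8 bears the nitro group and one hydrogen, and the carbon next to C4 bears the trifluoromethyl group and one hydrogen. The nitro group is drawn with a positive nitrogen and a negative oxygen. C8 carries the methyl group and has no hydrogen, while C4 and C1 carry one hydrogen each.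

With C8-N9 and N6-C4 gone, the nitrogen pair has no link to the carbon skeleton. N9-N6 rises to a triple bond, C8-N5 rises to a double bond, C4-C1 rises to a double bond, and C1-N5 drops to a single bond. No bond forms between atoms that were unbonded in the cage.

The organic product has one six-membered ring in place of the cage. C8 now bears the methyl group and a double bond to N5, and C4 bears its hydrogen and a double bond to C1. The second product is free dinitrogen.

In this class one molecule passes through the saddle point; level, geometries and harmonic frequencies: B3LYP-D3(BJ)/def2-SVP; an ideal gas, 298.15 K, 1 atm; barriers count from the reactant at its lowest located minimum.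

The Gibbs free energy of activation is the electronic barrier plus the changes in zero-point energy and thermal enthalpy, plus the entropy term, which is minus the temperature times the change in entropy.

The barrier goes from 6.0 kcal/mol in electronic energy to 4.1 kcal/mol in free energy: by -1.9 kcal/mol.

The entropy term alone comes to -0.4 kcal/mol: a single molecule keeps its translation and nearly all its rotation on the way to the saddle point.

In the 214 reactions counted for this class the median correction is -2.2 kcal/mol, four in five from -2.4 kcal/mol to -1.9 kcal/mol; here it lies at the upper end of that range.

A margin of 0.3 kcal/mol around the electronic barrier less 2.2 kcal/mol took in at least four in five of these reactions: keep it for a further reaction.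

For this reaction the median correction gives 3.8 kcal/mol, the computed barrier 4.1 kcal/mol: a gap of 0.3 kcal/mol, inside the margin.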